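`c1cc(-c2ccoc2)[n:3][c:5]([N:2]=[N+:7]=[N-:4])c1>>c1cc(-c2ccoc2)[n:3]2[n:4][n:7][n:2][c:5]2c1`

`CC(=O)c1ccc(-c2ccc[c:5]([N:2]=[N+:7]=[N-:4])[n:3]2)cc1>>CC(=O)c1ccc(-c2ccc[c:5]3[n:2][n:7][n:4][n:3]23)cc1`

Taken from left to right as drawn, each of the two reactions is an azide-tetrazole ring closure.

The single change between the two structures is the group carried by the pyridine ring: a 3-furyl group in the 3-furyl member, a 4-acetylphenyl group in the 4-acetylphenyl member. On the left-hand side of each reaction stands one molecule, a pyridine ring with two substituents, that group and an azide group. The azide group is a chain of three nitrogens, N2, N7 and N4, attached through N2 to the ring carbon C5, and C5 is bonded to the ring nitrogen N3. On the right-hand side stands again one molecule. In both members, N3-N4 is the new bond: the end of the azide chain closes onto the ring nitrogen. The right-hand side thus has a five-membered ring of four nitrogens and one carbon, fused to the six-membered ring. C5-N2, drawn single on the left-hand side, gains double-bond character. No bond is broken in the drawing: each atom keeps the neighbours it had on the left-hand side. The changed group stands on the other ring carbon bonded to N3, on both sides of each reaction, next to an atom whose bonds change. In the 3-furyl member, that carbon bears a furan ring, bonded through a carbon that is not adjacent to the furan oxygen. In the 4-acetylphenyl member, it bears a benzene ring whose acetyl group stands para to the bond to the pyridine ring.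

Gas phase and electronic energy are common to the four reaction energies; which member has the lower, that is the more negative, reaction energy is said only for differences above 1.0 kcal/mol; at neither level is a structure relaxed again: reactants and products stand as optimised at B3LYP-D3(BJ)/def2-SVP; right-hand side less left-hand side, taken between the reactant and the product, each at its lowest located minimum: that is either member's reaction energy.

At B3LYP/def2-SVP the 3-furyl member shows a reaction energy of 1.4 kcal/mol, the 4-acetylphenyl member one of 4.7 kcal/mol, so that the 3-furyl member lies 3.3 kcal/mol lower.

The reaction energies at B3LYP-D3(BJ)/def2-SVP are 0.0 kcal/mol (the 3-furyl member) and 3.4 kcal/mol (the 4-acetylphenyl member); the difference comes to 3.4 kcal/mol, and the lower value belongs to the 3-furyl member.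

Subtracting the 3-furyl member's reaction energy from the 4-acetylphenyl member's gives the energy of a formal exchange: the 4-acetylphenyl member's reaction forwards, the 3-furyl member's backwards.

The shifts from B3LYP/def2-SVP to B3LYP-D3(BJ)/def2-SVP are -1.4 kcal/mol (the 3-furyl member) and -1.3 kcal/mol (the 4-acetylphenyl member); the difference reads +3.3 kcal/mol at B3LYP/def2-SVP and +3.4 kcal/mol at B3LYP-D3(BJ)/def2-SVP and so changes by 0.1 kcal/mol.

The count for this class covers 447 pairs built from 391 reactions: a reaction energy shifts by 0.7 kcal/mol in the median, a difference by 0.1 kcal/mol (sizes only); eight in ten differences change by 0.1 kcal/mol at most; ranking is possible at B3LYP/def2-SVP for 166 pairs: at B3LYP-D3(BJ)/def2-SVP the ranking comes out the same in 159, opposite in none, too close to call in 7; this pair was itself counted for the class.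

For one more pair from the class, estimate the difference at B3LYP-D3(BJ)/def2-SVP by the one at B3LYP/def2-SVP; eight times out of ten the two lie within 0.1 kcal/mol; the ranking is kept in 159 of 166 ranked pairs; a difference changes by 0.1 kcal/mol in the median, a reaction energy on its own shifts by 0.7 kcal/mol: at least twice as much; agreement between the two settings is counted; the accuracy of either level is a separate matter.

Held against that rule, this pair's difference changes by 0.1 kcal/mol, within the rule's 0.1 kcal/mol; at B3LYP/def2-SVP as at B3LYP-D3(BJ)/def2-SVP, the lower reaction energy belongs to the 3-furyl member.

How often such an estimate holds was counted on some computed cases of the class; for further cases it may hold less often.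

With the geometries unchanged, a better level, ωB97M-V/def2-TZVP, gives reaction energies of -4.7 kcal/mol for the 3-furyl member and -2.6 kcal/mol for the 4-acetylphenyl member. In electronic energy the step for the 4-acetylphenyl member is therefore downhill, not uphill.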